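Student: How do I read this step from its structures, and what margin do I keep on its barrier?

Tutor: Let us begin with what sits on the reacting atoms, in the reaction as drawn: `COc1ccc([CH:3]=[N+:1]=[N-:6])cc1.Cl[C:8]#[CH:4]>>COc1ccc([C@@H:3]2[N:1]=[N:6][C:8](Cl)=[CH:4]2)cc1`.

As drawn, from left to right, this step is a 1,3-dipolar cycloaddition of a diazo compound to an alkyne.

The diazo compound `COc1ccc([CH:3]=[N+:1]=[N-:6])cc1` carries its reacting carbon, C3, directly on a benzene ring, and that ring has a methoxy group para to C3. Besides the ring, C3 bears one hydrogen. C3 is double-bonded to N1, which carries the formal positive charge, and N1 is double-bonded to the terminal nitrogen N6, which carries the formal negative charge. These three atoms are the ones in this molecule whose bonds change; the methoxy group and the benzene ring stand outside that chain.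

The alkyne `Cl[C:8]#[CH:4]` has two carbons joined by a triple bond. C8 bears the chlorine atom and C4 bears a hydrogen atom, so the two ends of the triple bond carry different groups.

Two bonds form. C3-C4 is a new bond between the diazo carbon and the hydrogen-bearing end of the alkyne, and N6-C8 is a new bond between the terminal nitrogen and the chlorine-bearing end. C3-N1 drops to a single bond. C4-C8, drawn triple in the alkyne, is drawn double in the product. N1-N6 is drawn double on both sides of the arrow. At the saddle point the reacting atoms C3, N1, N6, C8 and C4 form a ring of five atoms.

The product `COc1ccc([C@H:3]2[CH:4]=[C:8](Cl)[N:6]=[N:1]2)cc1` has a new five-membered ring and no formal charges: the ring holds C8 with its chlorine, C4 with its hydrogen, and C3 with its hydrogen and the benzene ring.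

In this class two molecules meet at the saddle point; level, geometries and harmonic frequencies: B3LYP-D3(BJ)/def2-SVP, gas phase; both barriers count from the separated molecules.

Vibrations keep half a quantum each even at absolute zero: the zero-point energy; its change on the way to the saddle point goes into the barrier.

12.3 kcal/mol in electronic energy, 13.1 kcal/mol with zero-point energy: a correction of +0.8 kcal/mol.

In the 227 reactions counted for this class the median correction is +0.8 kcal/mol, four in five from +0.5 kcal/mol to +1.2 kcal/mol.

Adding 0.8 kcal/mol to the electronic barrier of each of these reactions gave the one with zero-point energy to within 0.4 kcal/mol in at least four cases in five: the margin to keep.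

Here: 12.3 kcal/mol plus 0.8 kcal/mol makes 13.1 kcal/mol, against 13.1 kcal/mol computed: 0.0 kcal/mol apart, inside the margin.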